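A hydrogen and an aromatic ring sit on the amide nitrogen, and an oxygen and a methylene sit on the carbonyl carbon, in both of the molecules I want to walk you through. Compound P, `c12ccccc1n(C)cc2S([CH2:2][C:3](=[O:4])[NH:7][c:1]1c(ccc(c1)Cl)Cl)(=O)=[O:5]`, has C2 as that methylene, joined to a sulfonyl group and through it to an indole with a methyl on its ring nitrogen; the ring on N7 is a phenyl with chlorine on the carbon beside C1 and another chlorine straight across the ring from that one. Compound Q, `[NH:12]([c:11]1nc(NC(=O)OCC)cc2c1N=C(CO2)c1ccccc1)[C:13]([CH2:9]Br)=[O:8]`, has C9 as the methylene, and C9 carries bromine; the ring on N12 is a pyridine, with C11 beside the ring nitrogen and fused to a second ring that holds an oxygen and an imine bearing a phenyl group, while an ethyl carbamate sits on the far side of the pyridine nitrogen.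

In each the step is a turn around the bond from carbon to nitrogen in an N-aryl amide. What differs at the moving part is a sulfonyl against a bromine on the methylene, and a chlorinated benzene ring against a pyridine on the nitrogen. The origin of energies and coordinates is OrbMol v2, a neural network potential. Start by following O4 in compound P. The side of O4 of compound P is held by C1 before the turn and by H7 after the turn. The torsion angle O4-C3-N7-H7 of compound P moves from about 160° through 120° at the saddle to about 0°, and before the turn the torsion angle O4-C3-N7-C1 of compound P is about 5°, at the transition state -107°, after the turn about -170°. At the transition state both groups on N7 of compound P lean away from O4, one on each face of the carbonyl plane. At the saddle point C3-N7 of compound P comes to 1.44 Å; it is 1.37 Å before the turn and 1.37 Å after the turn. The angle sum at N7 of compound P reads about 345° in the transition state, against 355° before the turn and 359° after the turn. C3-O4 of compound P goes from 1.21 Å before the turn to 1.19 Å at the saddle point and to 1.21 Å after the turn. On the sulfonyl group, O5 is the oxygen to watch. The contact H7···O5 of compound P reads 2.1 Å in the transition structure, against 2.2 Å before the turn and 4.1 Å after the turn. A turn about N7-C1 of compound P comes with the motion.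

The measure is gas-phase electronic energy, from the starting minimum. The path gives a 17.2 kcal/mol barrier for compound P and 15.0 kcal/mol for the reverse step of compound P. One starting conformer of each molecule was followed. The second minimum of compound P sits 2.2 kcal/mol above the first. OrbMol v2 approximates ωB97M-V with def2-TZVPD.

Now take the bromoacetamide end of compound Q. C11 and H12 of compound Q trade places: C11 is on the side of O8 before the turn, H12 after the turn. C13-N12 of compound Q moves from 1.36 Å through 1.44 Å at the saddle point to 1.37 Å. C11-N12 of compound Q turns as well on the way, and the group joined through C13-C9 of compound Q turns as well. The computation gives a climb of 11.1 kcal/mol to the saddle point for compound Q. Each molecule has one located saddle point here, and more may exist. The end of compound Q lies 1.8 kcal/mol above the start. Compound Q passes over a barrier 6.1 kcal/mol lower than that of compound P. The sulfonyl, the indole and the chlorinated phenyl belong to compound P, and the bromine and the fused pyridine belong to compound Q. These are different molecules, so a gap in barrier need not come from the axis alone.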